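I begin with the step as drawn: `C/[N:2]=[CH:6]/[O:8][C:7](=O)CC#N>>C[N:2]([CH:6]=[O:8])[C:7](=O)CC#N`.

As drawn, from left to right, this step is a Mumm rearrangement.

The forecaster reasoned that C7 was the atom to watch. It reasoned that the path must pass through a ring of N2, C6, O8 and C7.

I read the structures for myself and take them one at a time. In the reactant, `C/[N:2]=[CH:6]/[O:8][C:7](=O)CC#N`, N2 carries a methyl group. N2 is double bonded to C6. C6 carries one hydrogen and is single bonded to O8. O8 is bonded to C7. C7 is a carbonyl carbon, and it carries a methylene group that ends in a cyano group.

Now the product, `C[N:2]([CH:6]=[O:8])[C:7](=O)CC#N`. N2 is bonded to three carbons: the methyl carbon, C6 and C7. C6 is double bonded to O8, so it is a formyl carbon. C7 keeps its carbonyl oxygen and its methylene group.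

I fix the changes and commit to them. N2-C7 forms. O8-C7 breaks. C6-O8 rises to a double bond. C6-N2 drops to a single bond. The methyl group, the methylene group and the cyano group stay as drawn.

Nothing yet carries a number, so I go back to the forecaster. What would this cost? The forecaster reasoned that C7 must become roughly tetrahedral. It reasoned that the pi system of the carbonyl would be disrupted on the way. The forecaster expected the cyanoacetyl group to make C7 more electrophilic toward N2. It thought the methyl group on N2 would keep the nitrogen lone pair available. The forecaster judged that the barrier should lie above typical pericyclic values and below a bond homolysis.

The shape of the saddle point comes next. The forecaster argued that both partial bonds must be fairly developed at once. The forecaster concluded that the transition state should be central. The forecaster expected N2-C7 to be a little longer than O8-C7 at the transition state. It assumed that both distances would sit where typical geometries of this kind sit.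

Now I turn to the calculation. The level is ωB97X-D/def2-TZVP//B3LYP-D3(BJ)/def2-SVP in the gas phase and the energies are given in electronic energy, unless something else is named; a barrier is counted from the minimum at the reactant end of the path.

How high is the climb? The calculation gives a barrier of 19.6 kcal/mol in electronic energy above the minimum at the reactant end of the path at ωB97X-D/def2-TZVP//B3LYP-D3(BJ)/def2-SVP in the gas phase.

The blind forecast of 27.0 kcal/mol for the barrier in electronic energy above the minimum at the reactant end of the path at ωB97X-D/def2-TZVP//B3LYP-D3(BJ)/def2-SVP in the gas phase lies 7.4 kcal/mol over the calculated value.

What separates the two ends of the path? Next comes a reaction energy of -18.9 kcal/mol in electronic energy between the minima at the two ends of the path at ωB97X-D/def2-TZVP//B3LYP-D3(BJ)/def2-SVP in the gas phase.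

I move to the saddle point itself. The optimised structure has a single imaginary frequency of 374i cm-1.

I need a starting distance for the bond that has to break. The reactant gives an O8-C7 distance of 1.37 Å at the reactant end of the path.

Now the forming bond at the saddle point. The structure shows an N2-C7 distance of 1.85 Å at the transition state.

The forecast of 1.95 Å for N2-C7 is 0.10 Å longer than the calculated value and counts as a hit.

Now the breaking bond at the same point. There I find an O8-C7 distance of 1.70 Å.

The forecast of 1.85 Å for O8-C7 is 0.15 Å longer than the calculated value and counts as a hit.

The new bond finishes with an N2-C7 distance of 1.40 Å at the product end of the path.

I want a second measure of the same bonds. By bond order is meant the Wiberg bond order in the IAO basis, by charge the IAO charge, at B3LYP-D3(BJ)/def2-SVP.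

For the forming and the breaking bond, the saddle point has a bond order of 0.46 for N2-C7 at the transition state and a bond order of 0.53 for O8-C7. The two bonds at C6 have a bond order of 1.29 for C6-O8 and a bond order of 1.60 for C6-N2.

Charges come next. I set each atom beside itself. I start with N2 with a charge of -0.31 e at the reactant end of the path, then N2 with a charge of -0.24 e at the transition state. For the oxygen I note O8 with a charge of -0.31 e at the reactant end of the path, then O8 with a charge of -0.40 e at the transition state. For the carbon between them I note C7 with a charge of 0.54 e at the reactant end of the path, then C7 with a charge of 0.50 e at the transition state.

How is the motion shared in the imaginary mode? N2-C7 makes up 44% of the stretching of the two forming and breaking bonds in the imaginary mode, and O8-C7 makes up 56% of the stretching of the two forming and breaking bonds in the imaginary mode.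

One question remains: where on the path does the saddle point stand? N2-C7 stands at 42% of its change in bond order at the transition state, and O8-C7 stands at 48% of its change in bond order. The two forming and breaking bonds have made 45% of their change in bond order on average.

The blind forecast that the transition state would be central holds: the transition state is central.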